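`C[C@H:5]1[C:1](=[O:6])[CH2:8][CH:7]=[C:4]1c1ccccc1F>>C/[CH:5]=[C:4](\c1ccccc1F)[CH:7]=[CH2:8].[C-:1]#[O+:6]`

`C[C@H:5]1[C:1](=[O:6])[CH2:8][CH:7]=[C:4]1Br>>C/[CH:5]=[C:4](\Br)[CH:7]=[CH2:8].[C-:1]#[O+:6]`

Each of the two reactions drawn here, read from left to right, is a cheletropic loss of carbon monoxide from a cyclic ketone to a diene.

The single change between the two structures is the group on C4: the 2-fluorophenyl member carries a 2-fluorophenyl ring there, and the bromo member carries a bromine atom. The rest of the two reactants is drawn alike. Each is a five-membered ring ketone built from C1, C5, C4, C7 and C8. C1 is the carbonyl carbon, double-bonded to O6. C5 carries a methyl group and one hydrogen, C8 is a methylene, and C7 and C4 share the ring's double bond. In both members two bonds break, C5-C1 and C8-C1, and no bond forms. C5-C4 rises to a double bond, C7-C8 rises to a double bond, C1-O6 rises to a triple bond, and C4-C7 drops to a single bond. The varied group stands on C4, an atom that neither gains nor loses a neighbour. C4 is directly bonded to C5, which loses its bond to C1, and lies two bonds from C1. The products are carbon monoxide, made of C1 and O6, and an open-chain diene running through C5, C4, C7 and C8, with the methyl group on C5 and the varied group on C4.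

A gap is called only where it is larger than 1.0 kcal/mol; each structure is the one optimised in the gas phase, with the solvent model added by a single-point calculation; the zero of both barriers is the reactant at its lowest located minimum; electronic energy and the level B3LYP-D3(BJ)/def2-SVP apply to every barrier here.

The 2-fluorophenyl member's barrier stands at 52.9 kcal/mol and the bromo member's at 51.8 kcal/mol in the gas phase: the two lie 1.1 kcal/mol apart, and the bromo member has the lower barrier.

In a conductor-like polarizable continuum model of acetonitrile the barrier is 54.8 kcal/mol for the 2-fluorophenyl member and 53.5 kcal/mol for the bromo member: the two lie 1.3 kcal/mol apart, and the bromo member has the lower barrier.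

Between the gas phase and the conductor-like model of acetonitrile the two barriers move by +1.9 kcal/mol (the 2-fluorophenyl member) and +1.7 kcal/mol (the bromo member); the gap between the two, counted as the bromo member's barrier less the 2-fluorophenyl member's, changes from -1.1 kcal/mol to -1.3 kcal/mol, by 0.2 kcal/mol.

Across 320 counted pairs of 264 reactions in this class, a single barrier moves by a median of 2.0 kcal/mol, the gap of a pair by a median of 0.3 kcal/mol, signs left aside; eight of ten gaps stay within 0.6 kcal/mol; the order that is called in the gas phase, in 131 pairs, stands in the conductor-like model of acetonitrile in 116, is turned round in none and is too close to call in 15; this pair is one of those counted.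

If a further pair of this class is in question, the gap in the conductor-like model of acetonitrile is estimated as the gap in the gas phase, plus or minus 0.6 kcal/mol in eight cases of ten; a barrier by itself moves by 2.0 kcal/mol in the median, at least twice as far as a gap (0.3 kcal/mol); these numbers leave aside how near the continuum model comes to the truth.

With 0.2 kcal/mol, the move of this pair's gap lies within the allowance of 0.6 kcal/mol; the bromo member has the lower barrier in the gas phase and in the conductor-like model of acetonitrile alike: the order holds.

How often such an estimate holds was counted on some computed cases of the class; for further cases it may hold less often.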